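`C[N+:9](=[CH2:3])[N-:8]C(=O)C(F)(F)F.COC(=O)O[CH:2]=[CH2:7]`

Two bonds have to be made, C3-C2 and N8-C7, in the reaction `C[N+:9](=[CH2:3])[N-:8]C(=O)C(F)(F)F.COC(=O)O[CH:2]=[CH2:7]>>COC(=O)O[C@@H:2]1[CH2:3][N:9](C)[N:8](C(=O)C(F)(F)F)[CH2:7]1`. As drawn, from left to right, this step is a 1,3-dipolar cycloaddition of an azomethine imine to an alkene. C3-N9 drops to a single bond, and C2-C7 drops to a single bond. The azomethine imine `C[N+:9](=[CH2:3])[N-:8]C(=O)C(F)(F)F` offers an open chain of three reacting atoms: C3, N9 and N8. C3 is a methylene carbon at one end, joined by a double bond to N9. N9, the middle atom, carries a formal positive charge and a methyl group. N8, at the other end, carries a formal negative charge and a trifluoroacetyl group, attached through its carbonyl carbon. The alkene `COC(=O)O[CH:2]=[CH2:7]` has two different ends. C7 is a methylene carbon bearing two hydrogens. C2 bears one hydrogen and the oxygen of a methoxycarbonyloxy group. The new bonds pair the methylene end C3 with the oxygen-bearing C2, and N8 with the methylene end C7. The product `COC(=O)O[C@@H:2]1[CH2:3][N:9](C)[N:8](C(=O)C(F)(F)F)[CH2:7]1` is a saturated five-membered ring of C2, C3, N9, N8 and C7, with its two nitrogens adjacent. N9 and N8 are formally neutral in this ring. C2 is drawn as a stereocentre, with the methoxycarbonyloxy group, a hydrogen, C3 and C7 around it. Each barrier stands above the separated molecules; every structure stays as optimised in the gas phase; a solvent model changes the energy alone; the barriers told here are electronic energies, all at B3LYP-D3(BJ)/def2-SVP. This step has a barrier of 4.8 kcal/mol in the gas phase and one of 6.8 kcal/mol in a conductor-like polarizable continuum model of toluene; that makes a shift of +2.0 kcal/mol. Looking at all 222 counted steps of this class, this change of medium moves the barrier by +1.6 kcal/mol in the median; +0.8 kcal/mol to +2.6 kcal/mol covers eight of ten steps; this step, itself counted, lies within that span. As for a further step of this class, add 1.6 kcal/mol to the value in the gas phase, and the result estimates that step's barrier in the conductor-like model of toluene; that estimate has a margin of 1.0 kcal/mol, the farthest that the span runs from its median; no error of a continuum model is in that margin, only the spread of the shift; with 1.0 kcal/mol of margin on 1.6 kcal/mol, eight cases of ten share the sign of the shift, while its size runs from +0.8 kcal/mol to +2.6 kcal/mol. Worked through for this step, 4.8 kcal/mol plus 1.6 kcal/mol equals 6.4 kcal/mol, while the conductor-like model of toluene gives 6.8 kcal/mol, so that 0.4 kcal/mol lies between the two, inside the margin; had nothing been added, 2.0 kcal/mol would lie between the two.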